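Bonds to be made and broken, by label, in this step: `N#C[C:11]1=[C:10](C#N)[C@@:6]2(C3CC3)[CH:7]=[CH:5][C@@H:4]1[CH2:9][CH2:3]2>>N#C[c:11]1[c:10](C#N)[c:6](C2CC2)[cH:7][cH:5][cH:4]1.[CH2:9]=[CH2:3]`. As drawn, from left to right, this step is a retro-Diels-Alder loss of an alkene from a bicyclooctadiene to an arene.

Two bonds break, C6-C3 and C4-C9, and every other change is a change of bond order. To place those two bonds, start from the reactant `N#C[C:11]1=[C:10](C#N)[C@@:6]2(C3CC3)[CH:7]=[CH:5][C@@H:4]1[CH2:9][CH2:3]2`. It is a bicycle with two bridgehead carbons, C4 and C6, joined by three bridges of two carbons each. One bridge is the pair C5 and C7, joined by a double bond, with C5 attached to C4 and C7 attached to C6. Another is the pair C11 and C10, also joined by a double bond, with C11 on C4 and C10 on C6. The remaining bridge is saturated: two methylene carbons, C9 on C4 and C3 on C6, joined by a single bond. The two bonds that break tie this saturated bridge to the bridgeheads.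

Now the substituents as drawn. C10 and C11 each carry a cyano group. C6 carries a cyclopropyl group, while C4 carries a hydrogen, and C5 and C7 carry one hydrogen each. C6-C3 therefore ends at the bridgehead with the cyclopropyl group, and C4-C9 at the bridgehead with the hydrogen.

The saturated bridge leaves as ethylene, `[CH2:9]=[CH2:3]`, and C9-C3 rises to a double bond. What is new in the other product, `N#C[c:11]1[cH:4][cH:5][cH:7][c:6](C2CC2)[c:10]1C#N`, is the arene ring through C4, C5, C7, C6, C10 and C11, with the two cyano groups on neighbouring carbons and the cyclopropyl group next to one of them.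

Barriers from the reactant at its lowest located minimum, in electronic energy, in the gas phase, on geometries optimised at B3LYP-D3(BJ)/def2-SVP. The barrier of this step: 29.1 kcal/mol at B3LYP/def2-SVP; 28.2 kcal/mol at B3LYP-D3(BJ)/def2-SVP; the move, -0.9 kcal/mol. Among the 78 steps of its class computed alike the median move is -1.0 kcal/mol; between -1.5 kcal/mol and -0.8 kcal/mol lie eight of ten: this step lies inside that span. In eight of ten or more of these steps the class's median, added to the barrier at B3LYP/def2-SVP, gave the barrier at B3LYP-D3(BJ)/def2-SVP to within 0.5 kcal/mol: on a next step of the class computed alike allow for that much. On this step itself 29.1 kcal/mol with the median added gives 28.1 kcal/mol, 0.1 kcal/mol from the 28.2 kcal/mol at B3LYP-D3(BJ)/def2-SVP: within that allowance.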